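The ring in which the bonds change holds six atoms, and the reaction as drawn shows which: `CCS/[CH:3]=[CH:4]/[CH:7]=[CH2:8].FC[CH:5]=[O:6]>>CCS[C@H:3]1[CH:4]=[CH:7][CH2:8][C@@H:5](CF)[O:6]1`

As drawn, from left to right, this step is a hetero-Diels-Alder reaction of a diene with a heterodienophile.

Four of the six, C3, C4, C7 and C8, are the chain of the diene `[CH2:8]=[CH:7]/[CH:4]=[CH:3]/SCC`, with the ethylthio group on C3. The other two, C5 and O6, are the carbonyl carbon and oxygen of `[O:6]=[CH:5]CF`, and C5 carries the fluoromethyl group. Two bonds form, C8-C5 and C3-O6, and a ring closes. C7-C4 gains double-bond character, while C8-C7, C4-C3 and C5-O6 each drop to a single bond. The transition state is endo. How high does it stand above the two molecules, and what becomes of that height when the kind of energy or the level changes?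

Any such height needs a convention, and here it is the setting, unless another is named: electronic energy, ωB97M-V/def2-TZVP//B3LYP-D3(BJ)/def2-SVP, the gas phase, with a barrier measured from the separated molecules. The calculation finds a 16.7 kcal/mol barrier at ωB97M-V/def2-TZVP//B3LYP-D3(BJ)/def2-SVP in the gas phase, in electronic energy, above the separated molecules.

The same saddle point carries other numbers as well, each correct on its own terms. Zero-point energy is the first term to enter, and the calculation then has a 19.5 kcal/mol barrier at ωB97M-V/def2-TZVP//B3LYP-D3(BJ)/def2-SVP in the gas phase, in electronic energy with zero-point energy, above the separated molecules. Enthalpy comes next, with an 18.3 kcal/mol barrier at ωB97M-V/def2-TZVP//B3LYP-D3(BJ)/def2-SVP in the gas phase, in enthalpy, above the separated molecules. The free energy of activation is the difference in Gibbs free energy between the transition state and the separated reactants in their standard state. For this saddle point it comes to a 33.4 kcal/mol barrier at ωB97M-V/def2-TZVP//B3LYP-D3(BJ)/def2-SVP in the gas phase, in free energy (harmonic, 1 atm), above the separated molecules. The treatment of low modes is the next choice, and with it the value is a 33.7 kcal/mol barrier at ωB97M-V/def2-TZVP//B3LYP-D3(BJ)/def2-SVP in the gas phase, in free energy (low modes after Grimme, 1 atm), above the separated molecules. The standard state comes last: the harmonic treatment then stands at a 31.5 kcal/mol barrier at ωB97M-V/def2-TZVP//B3LYP-D3(BJ)/def2-SVP in the gas phase, in free energy (harmonic, 1 M), above the separated molecules, and the treatment of low modes at a 31.8 kcal/mol barrier at ωB97M-V/def2-TZVP//B3LYP-D3(BJ)/def2-SVP in the gas phase, in free energy (low modes after Grimme, 1 M), above the separated molecules.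

What happens to the height when the geometries stay and only the level of the energy changes? The barrier in electronic energy above the separated molecules in the gas phase, always with the saddle point and the minima on both sides as optimised at B3LYP-D3(BJ)/def2-SVP, comes to 9.7 kcal/mol at B3LYP-D3(BJ)/def2-SVP, 17.4 kcal/mol at B3LYP/6-31G(d), 13.6 kcal/mol at ωB97X-D/def2-SVP, 17.5 kcal/mol at ωB97X-D/def2-TZVP and 16.7 kcal/mol at ωB97M-V/def2-TZVP. Each of these numbers can also be read against the level of the geometries themselves. First, from B3LYP-D3(BJ)/def2-SVP to B3LYP/6-31G(d)//B3LYP-D3(BJ)/def2-SVP the barrier, counted from the separated molecules, rises by 7.7 kcal/mol; both barriers are in electronic energy in the gas phase. Second, from B3LYP-D3(BJ)/def2-SVP to ωB97X-D/def2-SVP//B3LYP-D3(BJ)/def2-SVP the barrier, counted from the separated molecules, rises by 3.9 kcal/mol; both barriers are in electronic energy in the gas phase. Third, from B3LYP-D3(BJ)/def2-SVP to ωB97X-D/def2-TZVP//B3LYP-D3(BJ)/def2-SVP the barrier, counted from the separated molecules, rises by 7.8 kcal/mol; both barriers are in electronic energy in the gas phase.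

The path ends at `CCS[C@H:3]1[CH:4]=[CH:7][CH2:8][C@@H:5](CF)[O:6]1`, a six-membered ring with its double bond between C4 and C7. The step has a -25.9 kcal/mol reaction energy at ωB97M-V/def2-TZVP//B3LYP-D3(BJ)/def2-SVP in the gas phase, in electronic energy, between the minima at the two ends of the path. The path has a -23.7 kcal/mol reaction energy at B3LYP-D3(BJ)/def2-SVP in the gas phase, in electronic energy, between the minima at the two ends of the path.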